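`CO[C:4]([O:9][CH2:1][C:6](c1cc(F)cc(F)c1)=[CH2:8])=[S:5]`

A methoxy group and a doubly bonded sulfur, S5, sit on C4, and a difluorophenyl group sits on C6, in the step `CO[C:4]([O:9][CH2:1][C:6](c1cc(F)cc(F)c1)=[CH2:8])=[S:5]>>CO[C:4](=[O:9])[S:5][CH2:8][C:6](c1cc(F)cc(F)c1)=[CH2:1]`. As drawn, from left to right, this step is a concerted [3,3] rearrangement of an O-allylic thiono compound to the S-allylic thiolo compound. The reactant carries three heteroatoms at C4: the methoxy oxygen, S5 and O9. O9 ties C4 to the methylene carbon C1, which is bonded to C6. C6 bears the aryl ring, with its two fluorine atoms meta to C6, and a double bond to the terminal methylene carbon C8. S5 and C8 are the two ends of a chain of six atoms: S5, C4, O9, C1, C6 and C8. Across that chain, S5-C8 forms and O9-C1 breaks. At C4, C4-O9 rises to a double bond and S5-C4 drops to a single bond. In the allyl part, C1-C6 rises to a double bond and C6-C8 drops to a single bond. At the saddle point the reacting atoms form a ring of six atoms, in the chair shape. The product `[CH2:1]=[C:6]([CH2:8][S:5][C:4](=[O:9])OC)c1cc(F)cc(F)c1` has a new sulfur bridge from the carbonyl carbon C4 to C8, and C1 is now its terminal methylene carbon. On geometries from B3LYP-D3(BJ)/def2-SVP throughout: electronic energies in the gas phase, with barriers from the reactant at its lowest located minimum. Between B3LYP/def2-SVP and B3LYP-D3(BJ)/def2-SVP this step's barrier moves by -1.6 kcal/mol: from 28.0 kcal/mol to 26.4 kcal/mol. The 201 steps of its class computed alike show -2.2 kcal/mol in the median for that change, eight of ten between -3.5 kcal/mol and -1.0 kcal/mol: this step lies inside that span. What to allow for on a next step of this class computed alike: 1.3 kcal/mol around the barrier at B3LYP/def2-SVP with the class's median added, as in eight of ten or more of these steps. Two distances for this step: 1.6 kcal/mol between its barriers at B3LYP/def2-SVP and at B3LYP-D3(BJ)/def2-SVP as they stand, 0.6 kcal/mol once the median is added (25.8 kcal/mol): the latter is within the allowance. This step is not among the 201 steps counted.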